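`C/[CH:8]=[CH:1]/[CH:9]=[CH:4]/Cl.Clc1ccc(C[CH:3]=[O:7])cc1`

The carbon chain of the diene carries a methyl group on C8 and a chlorine on C4, and these two end carbons are the ones that react. The aldehyde carbon C3 carries a hydrogen and a methylene group bearing a para-chlorophenyl ring, and O7 is bonded to C3 alone.

The reaction as drawn is `C/[CH:8]=[CH:1]/[CH:9]=[CH:4]/Cl.Clc1ccc(C[CH:3]=[O:7])cc1>>C[C@@H:8]1[CH:1]=[CH:9][C@H:4](Cl)[C@@H:3](Cc2ccc(Cl)cc2)[O:7]1`.

As drawn, from left to right, this step is a hetero-Diels-Alder reaction of a diene with a heterodienophile.

Two new bonds form, C4-C3 and C8-O7, and the product holds a six-membered ring of C8, C1, C9, C4, C3 and O7. In that ring C9-C1 rises to a double bond. C4-C9, C1-C8 and C3-O7 each drop to a single bond.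

How high is the saddle point of this step? Throughout, energies are given in electronic energy at ωB97M-V/def2-TZVP//B3LYP-D3(BJ)/def2-SVP in the gas phase and a barrier is counted from the separated molecules, unless something else is named. The calculation puts the step at a 19.9 kcal/mol barrier in electronic energy above the separated molecules at ωB97M-V/def2-TZVP//B3LYP-D3(BJ)/def2-SVP in the gas phase.

What becomes of that number once vibrations enter? Zero-point energy is the energy of vibration that a molecule keeps at absolute zero. With this term the step shows a 22.2 kcal/mol barrier in electronic energy with zero-point energy above the separated molecules at ωB97M-V/def2-TZVP//B3LYP-D3(BJ)/def2-SVP in the gas phase. Next in line comes a 21.2 kcal/mol barrier in enthalpy above the separated molecules at ωB97M-V/def2-TZVP//B3LYP-D3(BJ)/def2-SVP in the gas phase.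

And in free energy? The harmonic treatment brings a 36.5 kcal/mol barrier in free energy (harmonic, 1 atm) above the separated molecules at ωB97M-V/def2-TZVP//B3LYP-D3(BJ)/def2-SVP in the gas phase. The same move can also be read as a shift. At B3LYP-D3(BJ)/def2-SVP in the gas phase, free energy (harmonic, 1 atm) in place of electronic energy raises the barrier, counted from the separated molecules, by 16.6 kcal/mol. A second handling of the vibrations yields a 37.2 kcal/mol barrier in free energy (low modes after Grimme, 1 atm) above the separated molecules at ωB97M-V/def2-TZVP//B3LYP-D3(BJ)/def2-SVP in the gas phase.

What does the standard state change? The harmonic version now stands at a 34.6 kcal/mol barrier in free energy (harmonic, 1 M) above the separated molecules at ωB97M-V/def2-TZVP//B3LYP-D3(BJ)/def2-SVP in the gas phase. The low-mode version stands at a 35.3 kcal/mol barrier in free energy (low modes after Grimme, 1 M) above the separated molecules at ωB97M-V/def2-TZVP//B3LYP-D3(BJ)/def2-SVP in the gas phase.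

From where is the barrier counted? Everything so far starts from the separated molecules. The count can also start from the complex that the two partners form. From that complex the step has a 25.5 kcal/mol barrier in electronic energy above the complex of the two partners at ωB97M-V/def2-TZVP//B3LYP-D3(BJ)/def2-SVP in the gas phase. In free energy the same complex gives a 29.6 kcal/mol barrier in free energy (harmonic, 1 M) above the complex of the two partners at ωB97M-V/def2-TZVP//B3LYP-D3(BJ)/def2-SVP in the gas phase.

How far apart do the two zeros lie? Counted from the complex of the two partners the barrier in electronic energy at B3LYP-D3(BJ)/def2-SVP in the gas phase is 8.8 kcal/mol higher than counted from the separated molecules. One caution: in a basis of this size each partner borrows the other's basis functions once the two are close, which lowers the complex and the transition state by a few kcal/mol against the separated molecules (basis-set superposition).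

Where does the step lead?

The path has a reaction energy that comes to -21.0 kcal/mol in electronic energy between the minima at the two ends of the path at B3LYP-D3(BJ)/def2-SVP in the gas phase.

The step has a reaction energy that comes to -25.3 kcal/mol in electronic energy between the minima at the two ends of the path at ωB97M-V/def2-TZVP//B3LYP-D3(BJ)/def2-SVP in the gas phase.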